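Which bonds have to be made and which broken in `c1cc([C:5]2=[CH:6]CCC[C@H:7]2[N:9]=[N+:3]=[N-:1])ccn1>>c1cc([C:5]2=[CH:7]CCC[C@@H:6]2[N:1]=[N+:3]=[N-:9])ccn1`?

N1-C6 has to be made and N9-C7 has to be broken. The step drawn here, read from left to right, is a [3,3]-sigmatropic shift of an allylic azide (Winstein rearrangement). The two sides of this step are mirror images of one molecule, which a drawing without stereo marks does not show: the step is degenerate.

Start with the left side, `[N-:1]=[N+:3]=[N:9][C@@H:7]1CCC[CH:6]=[C:5]1c1ccncc1`: a cyclohexene that carries a pyridine ring and an azide group. The six-membered ring is built from C5, C6, C7 and a chain of three methylene groups that runs from C6 to C7. The ring double bond lies between C5 and C6. C5 bears the pyridine ring, attached through the carbon opposite the pyridine nitrogen, and it has no hydrogen. C6 bears one hydrogen. C7 is a stereocentre: it bears one hydrogen and the azide group, and a single bond joins it to C5. The azide chain reads N9, N3, N1, with N9 on the ring carbon and N1 at the open end; N3 is drawn with a positive formal charge and N1 with a negative one.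

On the right side stands `[N-:9]=[N+:3]=[N:1][C@H:6]1CCC[CH:7]=[C:5]1c1ccncc1`, also a cyclohexene with a pyridine ring and an azide group. The new bond N1-C6 ties the former open end of the azide to the ring, and N9, cut from C7, is now the open end and carries the negative formal charge. C7-C5 rises to a double bond. C5-C6 drops to a single bond. C6 is the stereocentre on this side, with one hydrogen and the azide group on it, and C7 bears one hydrogen.

One set of geometries, optimised at B3LYP-D3(BJ)/def2-SVP, serves both levels; the comparison is of electronic energies in the gas phase; by reaction energy is meant the difference between the reactant and the product, each at its lowest located minimum. For this step the calculation gives a reaction energy of 0.7 kcal/mol at B3LYP-D3(BJ)/def2-SVP and of 0.3 kcal/mol at ωB97M-V/def2-TZVP: the reaction energy shifts by -0.4 kcal/mol. Among the 108 steps counted for this class, the same change of level shifts the reaction energy by -1.6 kcal/mol in the median, by -2.5 kcal/mol to -0.5 kcal/mol in eight of ten; this step is not among those counted; it lies over that span. As to a further step of the class, the class's rule gives that step's reaction energy at ωB97M-V/def2-TZVP as the one at B3LYP-D3(BJ)/def2-SVP less 1.6 kcal/mol, usually to within 1.1 kcal/mol, that span's farthest reach from its median; what the margin covers is the shift's spread among the counted steps, not the error of either level. On this step: 0.7 kcal/mol less 1.6 kcal/mol gives -0.9 kcal/mol, against 0.3 kcal/mol at ωB97M-V/def2-TZVP; the two values lie 1.2 kcal/mol apart, outside the margin.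

How often such an estimate holds was counted on some computed cases of the class; for further cases it may hold less often.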